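`C/[N:9]=[C:5](O)/[C:8](C)=[C:1](/C)N`

The question is how high the barrier of this ring closure is at each level applied to one set of structures, and by how much each value differs from that of the level that found those structures. The bonds change in a ring of four atoms, N9, C5, C8 and C1, at the saddle point of the step `C/[N:9]=[C:5](O)/[C:8](C)=[C:1](/C)N>>C[N:9]1[C:5](O)=[C:8](C)[C:1]1(C)N`. In the reactant, N9 carries a methyl group and is double-bonded to C5. C5 bears the hydroxyl group and is joined to C8, which bears a methyl group and is double-bonded to C1. C1 bears a methyl group and the amino group. In the drawn product the chain has closed on itself. The new bond is C1-N9. C8-C1 drops to a single bond, C5-N9 drops to a single bond, and C5-C8 rises to a double bond in the same step.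

The saddle point and the minima on both sides were optimised at B3LYP-D3(BJ)/def2-SVP in the gas phase; every other level here is a single point on those structures. How high is the barrier at the level of the geometry, what reaction energy goes with it, and by how much does each other level shift the barrier?

Barriers are counted from the minimum at the reactant end of the path; unless something else is named they are given in electronic energy, in the gas phase, at B3LYP-D3(BJ)/def2-SVP. For this step the calculation gives a barrier in electronic energy above the minimum at the reactant end of the path at B3LYP-D3(BJ)/def2-SVP in the gas phase that comes to 46.8 kcal/mol. The step as a whole has a reaction energy of 29.9 kcal/mol in electronic energy between the minima at the two ends of the path at B3LYP-D3(BJ)/def2-SVP in the gas phase.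

The next level keeps the basis set. What does a single point there give? There the step has a barrier in electronic energy above the minimum at the reactant end of the path at B3LYP/def2-SVP//B3LYP-D3(BJ)/def2-SVP in the gas phase that comes to 47.2 kcal/mol. For the step as a whole the same single points yield a reaction energy of 30.1 kcal/mol in electronic energy between the minima at the two ends of the path at B3LYP/def2-SVP//B3LYP-D3(BJ)/def2-SVP in the gas phase. In electronic energy in the gas phase, the change from B3LYP-D3(BJ)/def2-SVP to B3LYP/def2-SVP//B3LYP-D3(BJ)/def2-SVP moves the barrier, counted from the minimum at the reactant end of the path, by 0.4 kcal/mol, which counts as about the same.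

Two levels remain, each with another functional and another basis set. How high is the barrier at the first of them? The calculation arrives at a barrier in electronic energy above the minimum at the reactant end of the path at M06-2X/def2-TZVP//B3LYP-D3(BJ)/def2-SVP in the gas phase that comes to 48.6 kcal/mol. The step as a whole comes out with a reaction energy of 26.1 kcal/mol in electronic energy between the minima at the two ends of the path at M06-2X/def2-TZVP//B3LYP-D3(BJ)/def2-SVP in the gas phase. In electronic energy in the gas phase, the change from B3LYP-D3(BJ)/def2-SVP to M06-2X/def2-TZVP//B3LYP-D3(BJ)/def2-SVP raises the barrier, counted from the minimum at the reactant end of the path, by 1.7 kcal/mol.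

The remaining level is again a single point on the same structures. What barrier stands there? Computed for the saddle point is a barrier in electronic energy above the minimum at the reactant end of the path at ωB97M-V/def2-TZVP//B3LYP-D3(BJ)/def2-SVP in the gas phase that comes to 46.3 kcal/mol. For the full step the single points yield a reaction energy of 25.2 kcal/mol in electronic energy between the minima at the two ends of the path at ωB97M-V/def2-TZVP//B3LYP-D3(BJ)/def2-SVP in the gas phase. In electronic energy in the gas phase, the change from B3LYP-D3(BJ)/def2-SVP to ωB97M-V/def2-TZVP//B3LYP-D3(BJ)/def2-SVP moves the barrier, counted from the minimum at the reactant end of the path, by 0.5 kcal/mol, which counts as about the same.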